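The reactant end of the path comes first, before any bond has started to change. The reaction as drawn is `N#C[C:5]1=[CH:8][CH:2]=[CH:6]C[CH2:7]1>>N#C[C:5]1=[CH:7]C[CH2:6][CH:2]=[CH:8]1`. As drawn, from left to right, this step is a [1,5]-sigmatropic hydrogen shift. The reactant `N#C[C:5]1=[CH:8][CH:2]=[CH:6]C[CH2:7]1` is a six-membered carbon ring with two double bonds joined through one single bond and a cyano group on one of the double-bonded carbons. Read round the ring by its labels, C5 carries the cyano group and no hydrogen and is double-bonded to C8. C8 is singly bonded to C2, and C2 is double-bonded to C6. C6 is joined to a methylene group without a label, that methylene group is joined to C7, and C7 closes the ring at C5. C8, C2 and C6 each carry one hydrogen. C7 is a methylene carbon too, and one of its two hydrogens is the named H7. C7 and C6 carry hydrogen and ring carbons alone. The one substituent of the ring, the cyano group, stands on C5, the ring neighbour of C7, and C6 lies three ring bonds from C5, by way of C8 and C2. In the step, H7 moves from C7 to C6. One bond forms, H7-C6, and one breaks, H7-C7. C7-C5 rises to a double bond and C8-C2 rises to a double bond, whereas C5-C8 drops to a single bond and C2-C6 drops to a single bond. The product `N#C[C:5]1=[CH:7]C[CH2:6][CH:2]=[CH:8]1` is again a six-membered carbon ring with two double bonds joined through one single bond. Its double bonds are C7-C5 and C8-C2, and C5-C8 is the single bond that joins them. C6 is now a methylene carbon holding the former H7 and its original hydrogen, C7 keeps one hydrogen, and the methylene group without a label stands unchanged between C6 and C7. The cyano group stays on C5, which stands at an end of the diene unit in the reactant and at an inner position of that unit in the product. The chain C7, C5, C8, C2, C6 holds five carbons, and H7 passes from one end of it to the other. At B3LYP-D3(BJ)/def2-SVP in the gas phase: electronic energies, counted from the minimum at the reactant end of the path; a bond's progress is the share made of its change in Wiberg bond order between the path's two ends. 44.7 kcal/mol up to the saddle point, +1.8 kcal/mol from end to end of the path. The saddle point has H7-C6 at 1.50 Å (bond order 0.44) and H7-C7 at 1.51 Å (bond order 0.44). At the saddle point the two forming and breaking bonds have come 50% of their way on the mean; its class, 508 steps computed alike, has a median of 49%, with eight of ten from 47% to 51%: this step lies at the upper edge of that span, within a point of its end. Of these steps the half with a reaction energy of -3.4 kcal/mol or under has its saddle points at a median of 49%, the other half at 50%: within a point of each other: in this class the two halves do not part; this step is of the half with the higher reaction energies. Its class beside two others computed alike, in the order of their median reaction energies; each gives that median and the median of how far the bonds have come at the saddle points: 222 steps of the kind a diimide reduction of an alkene: -71.4 kcal/mol, 21%; 68 steps of the kind a [2+2] cycloaddition of two ketenes to a cyclobutane-1,3-dione: -27.8 kcal/mol, 39%; this step's own class, 508 steps: -3.4 kcal/mol, 49%. On a next step of this step's class allow for 2 points to either side of the class's median: eight of ten or more of its steps lie within that.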